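Student: In `C/C(O)=C(/N)CC=O`, how does the aldehyde end close onto the double bond to give `C[C@]1(O)O[C@@H]2CC21N`, and where along the way does the energy peak?

Tutor: Let us read the drawing of the reactant with its labels, `C/[C:7](O)=[C:5](/N)C[CH:9]=[O:6]`. C7 and C5 are the two carbons of the double bond. C7 carries a methyl group and a hydroxyl group. C5 carries an amino group and a methylene group, and that methylene group leads on to the aldehyde carbon C9, which is double-bonded to O6. So the alkene and the carbonyl group are held in one chain, with a single carbon between C5 and C9.

Now the product, `C[C@:7]1(O)[O:6][C@@H:9]2C[C:5]21N`. Two bonds are new. C5-C9 forms, and with the methylene bridge it closes a ring of three carbons. C7-O6 forms, and it closes a ring of four atoms made of C7, O6, C9 and C5. The two rings share C5-C9. In the same step C7-C5 drops to a single bond, and C9-O6 drops to a single bond as well. The four reacting atoms are exactly those of the four-membered ring, and at the transition state they form that ring.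

Your question then splits into several. How high is the top of the path? Where in the course of the bond changes does it lie? How long are the two new bonds there, and which of them has come further? And how does the molecule look at the product end of the bond changes?

Two conventions come in here. On the bonds, by bond order is meant the Wiberg bond order in the IAO basis. On the energies, what follows is electronic energy at B3LYP-D3(BJ)/def2-SVP in the gas phase wherever nothing else is named, with each barrier counted from the minimum at the reactant end of the path.

Go to the top of the path and look at the two contacts across the ring, from C5 to C9 and from C7 to O6. The calculation finds that 50% into the stretch of the path in which the bonds change, the electronic energy at B3LYP-D3(BJ)/def2-SVP in the gas phase stands at 66.6 kcal/mol above the minimum at the reactant end of the path; C5-C9 is 1.69 Å long (bond order 0.61), C7-O6 is 2.15 Å long (0.23). As for the place of the summit, the transition state lies at 50% of the stretch of the path in which the bonds change, and judged by how far the bond changes have come, the transition state is central. On the two new bonds, the calculation says that C5-C9 is further along than C7-O6 at the transition state. On the course as a whole, along the path the bonds change in one stage.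

For the height of the path the calculation gives a barrier of 66.6 kcal/mol in electronic energy above the minimum at the reactant end of the path at B3LYP-D3(BJ)/def2-SVP in the gas phase. A second energy evaluation on the same geometries gives a barrier of 64.1 kcal/mol in electronic energy above the minimum at the reactant end of the path at ωB97M-V/def2-TZVP//B3LYP-D3(BJ)/def2-SVP in the gas phase.

Past the summit, keep your eye on the same two distances and on the energy at the product end of the bond changes. By the calculation, 99% into the stretch of the path in which the bonds change, the electronic energy at B3LYP-D3(BJ)/def2-SVP in the gas phase stands at 39.8 kcal/mol above the minimum at the reactant end of the path; C5-C9 is 1.50 Å long (bond order 0.92), C7-O6 is 1.65 Å long (0.77).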